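Student: How do I work out what happens when the aminomethyl group of this guanidine changes its nitrogen, and how high the barrier is?

Let us put it as a problem. The reaction is `[H]/[N:6]=[C:9](/N)[N:7](N)[CH2:1]N>>N/[C:9]([NH:6][CH2:1]N)=[N:7]\N`. For the convention: unless something else is named, an energy here is an electronic energy at B3LYP-D3/TZVP in the gas phase, and a barrier is counted from the reactant as the data set optimised it on its own. The energies are the RGD1 data set's own, at B3LYP-D3/TZVP; the set assigned the saddle point to this reaction with a trained classifier and reports no path followed from it at a DFT level; bond orders and charges are ours, at B3LYP-D3(BJ)/def2-SVP on the data set's geometries. Wanted are the barrier and the two distances from C1 to the nitrogen atoms N6 and N7 at the transition state.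

Begin with the drawn structures. In the reactant, C1 is a methylene carbon that carries an amino group and is bonded to N7. N7 also bears an amino group and is singly bonded to the central carbon C9. C9 holds a further amino group and a double bond to N6, which carries one hydrogen. In the product, C1 is bonded to N6, and the double bond of C9 is drawn to N7. So two bonds change at C1: C1-N7 breaks and C1-N6 forms. Within the amidine unit, C9-N6 drops to a single bond and N7-C9 rises to a double bond. The atoms C1, N7, C9 and N6 close a ring of four at the saddle point, and the methylene group sits between two nitrogen atoms that both hang on C9.

What does a solver still have to settle? How close is C1 to each nitrogen at the saddle point? How much bonding is left to either of them? How high is the barrier, and what does the other direction cost?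

On the distances, the calculation gives C1-N6 at 2.47 Å and C1-N7 at 2.44 Å at the transition state.

For the bonding we need a measure: bond orders are Wiberg bond orders in the IAO basis and charges are IAO charges, at B3LYP-D3(BJ)/def2-SVP on the data set's geometries. The calculation finds C1-N6 with a bond order of 0.21 at the transition state and C1-N7 with a bond order of 0.23. On how far each has come: C1-N6 stands at 21% of its change in bond order, and C1-N7 stands at 78% of its change in bond order. The two bonds inside the amidine unit come out as N7-C9 with a bond order of 1.34 and C9-N6 with a bond order of 1.47.

Now the height. The calculation gives a 51.7 kcal/mol barrier in electronic energy at B3LYP-D3/TZVP in the gas phase (above the reactant as the data set optimised it on its own). Between the two sides it gives a reaction energy of -2.7 kcal/mol in electronic energy at B3LYP-D3/TZVP in the gas phase (between the molecules of the two sides, each as the data set optimised it on its own). For the way back it gives a 54.5 kcal/mol reverse barrier in electronic energy at B3LYP-D3/TZVP in the gas phase (above the product as the data set optimised it on its own).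

The answer: a barrier of 51.7 kcal/mol in electronic energy at B3LYP-D3/TZVP in the gas phase (above the reactant as the data set optimised it on its own); C1-N6 at 2.47 Å and C1-N7 at 2.44 Å at the transition state.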